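`CC[C:1](=[O:3])/[C:6](C(=O)C(F)(F)F)=[C:4](/C)[O:8][SiH3:5]>>CC/[C:1]([O:3][SiH3:5])=[C:6](\C(=O)C(F)(F)F)[C:4](C)=[O:8]`

`CC[C:1](=[O:3])/[C:6](c1cccnc1)=[C:4](/C)[O:8][SiH3:5]>>CC/[C:1]([O:3][SiH3:5])=[C:6](\c1cccnc1)[C:4](C)=[O:8]`

Taken from left to right as drawn, the one reaction is a 1,5-shift of a silyl group between the two oxygens of a silyl enol ether of a 1,3-dicarbonyl compound and so is the other.

The single change between the two structures is the group on C6: a trifluoroacetyl group in the trifluoroacetyl member, a 3-pyridyl group in the 3-pyridyl member. On the left-hand side of each reaction, C4 carries a methyl group and is joined to C6 by a double bond, O8 on C4 bears the silyl group through Si5, and C1, which carries an ethyl group, is a ketone carbon double-bonded to O3. On the right-hand side, the silyl group stands on O3, C1 and C6 are joined by a double bond, and C4 is the ketone carbon, double-bonded to O8. The right-hand side has the O3-Si5 bond, which the left-hand side lacks, and the O8-Si5 bond is gone. C1-C6 rises to a double bond, and so does C4-O8. O3-C1 drops to a single bond, and so does C6-C4. On both sides the varied group sits on C6, an atom whose bonds change. In the trifluoroacetyl member, its carbonyl carbon is the atom bonded to C6. In the 3-pyridyl member, a ring carbon is bonded to C6, and the ring nitrogen stands two bonds from that carbon.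

One definition serves both members: right-hand side less left-hand side, taken between the reactant and the product, each at its lowest located minimum; lower means more negative or less positive, and a lower member is named only where the two differ by more than 1.0 kcal/mol; the four numbers rest on the structures optimised at B3LYP-D3(BJ)/def2-SVP; neither the kind of energy nor the medium changes: each number is an electronic reaction energy in the gas phase. At M06-2X/def2-TZVP the trifluoroacetyl member shows a reaction energy of -0.9 kcal/mol, the 3-pyridyl member one of 0.3 kcal/mol, so that the trifluoroacetyl member lies 1.2 kcal/mol lower. At ωB97M-V/def2-TZVP, -0.9 kcal/mol is computed as the reaction energy of the trifluoroacetyl member, 0.2 kcal/mol as that of the 3-pyridyl member, so that the trifluoroacetyl member lies 1.1 kcal/mol lower. The difference, the 3-pyridyl member's reaction energy less the trifluoroacetyl member's, is itself a reaction energy: that of a formal exchange, the 3-pyridyl member's reaction run forwards and the trifluoroacetyl member's run backwards. Between M06-2X/def2-TZVP and ωB97M-V/def2-TZVP the shifts in reaction energy are 0.0 kcal/mol for the trifluoroacetyl member, -0.1 kcal/mol for the 3-pyridyl member; the difference was +1.2 kcal/mol and becomes +1.1 kcal/mol: a change of 0.1 kcal/mol. For this class the count runs over 41 pairs, which draw on 50 reactions: the median sizes are 0.1 kcal/mol for the shift of a reaction energy and 0.1 kcal/mol for the change of a difference; in eight pairs out of ten the change stays at 0.2 kcal/mol or less; ranking is possible at M06-2X/def2-TZVP for 10 pairs: at ωB97M-V/def2-TZVP the ranking comes out the same in 9, opposite in none, too close to call in 1; that count includes this pair. For a pair of the class that was not counted, carry the difference at M06-2X/def2-TZVP over unchanged; eight times out of ten the difference at ωB97M-V/def2-TZVP lies within 0.2 kcal/mol of that; the ranking is kept in 9 of 10 ranked pairs; for a single reaction energy the median shift, 0.1 kcal/mol, is not above the 0.1 kcal/mol by which a difference changes; the 0.2 kcal/mol reflects how the differences scatter, not how accurate either level is. Held against that rule, this pair's difference changes by 0.1 kcal/mol, within the rule's 0.2 kcal/mol; the trifluoroacetyl member stays the lower member, at M06-2X/def2-TZVP and at ωB97M-V/def2-TZVP.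

How often such an estimate holds was counted on some computed cases of the class; for further cases it may hold less often.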